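Which groups sit on or next to the reacting atoms in `COC(=O)c1ccc([C:10]2=[C:9](Cl)[C:5](=[O:1])[C:2](=[O:6])[O:8]2)cc1>>COC(=O)c1ccc([C:10]([C:9](Cl)=[C:5]=[O:1])=[O:8])cc1.[C-:2]#[O+:6]`? The reactant's ring has five members: C10, C9, C5, C2 and O8. C10 carries an aryl ring with a methyl ester group at its para position, and C9 carries chlorine. C5 and C2 are neighbouring carbonyl carbons, with O1 on C5 and O6 on C2. O8 joins C2 to C10, so C2 bears two oxygens.

Which bonds must break? On the product side the five atoms no longer form a ring. C2 and O6 stand apart as carbon monoxide, and C2 keeps no bond to O8 or to C5. Two bonds therefore break in the same step, O8-C2 and C2-C5.

What becomes of the atoms left behind? O8 now has C10 as its sole partner. O8-C10 rises to a double bond, and C10 becomes a ketone carbon bearing the aryl ring. C9-C10 drops to a single bond. C5-C9 rises to a double bond. C5 is drawn with a double bond to O1 on both sides, so the chain of C9, C5 and O1 ends as a ketene, with chlorine still on C9. C2-O6, drawn double in the reactant, is the triple bond of carbon monoxide in the product. No bond of the ester group or the aryl ring changes.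

How high is the pass between the ring and these two products?

Energies are electronic, at B3LYP-D3(BJ)/def2-SVP; the barrier is counted from the minimum at the reactant end of the path; each number in a solvent rests on single points at the gas-phase geometries and is set against the gas phase; 0.5 kcal/mol or less counts as about the same. The calculation finds a barrier of 35.1 kcal/mol in the gas phase.

For acetonitrile, the conductor-like model raises the barrier by 2.5 kcal/mol; SMD raises it by 3.8 kcal/mol. For toluene, the conductor-like model raises the barrier by 1.3 kcal/mol; SMD raises it by 2.5 kcal/mol. Of the two solvents in the conductor-like model, acetonitrile gives the higher barrier, by 1.2 kcal/mol.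

By charge is meant the IAO charge. The labelled atoms are the ring atoms C2, C5, C9, C10 and O8 and the carbonyl oxygens O1 on C5 and O6 on C2, and at them O8-C2 and C2-C5 break, O8-C10 and C5-C9 rise to double bonds, C9-C10 drops to a single bond and C2-O6 becomes the triple bond of carbon monoxide. The labelled atoms bear about as much charge, whatever its sign, at the transition state as at the reactant end of the path. Take 100 steps computed alike whose labelled atoms bear about as much charge, signs aside, at the transition state: acetonitrile in the conductor-like model lowers the barrier in 46 of them, leaves it about the same in 36 and raises it in 18; this step is among the 18 with the higher barrier; in SMD acetonitrile raises this step's barrier.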